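Question: for `c1([N+](=O)[O-])ccc(NC(=O)Nc2c(C)ccc(c2)C)[c:9]([O-:3])c1.[CH3:6][Br:8]>>Cc1ccc(C)cc1NC(Nc1ccc(c[c:9]1[O:3][CH3:6])[N+]([O-])=O)=O.[Br-:8]`, which bonds change, what does the transition state look like, and how high is the barrier?

In the substrate, O3 bears the formal negative charge and is bonded to ring carbon C9. The ring carbon next to C9 carries a urea nitrogen, and a nitro group stands meta to C9 on the same ring. In the bromomethane, C6 is a methyl carbon bonded to Br8. As drawn, the step is a halide displacement at carbon by an aryloxide. The O3-C6 bond forms and the C6-Br8 bond breaks.

The forecaster reasoned that a methyl carbon and a good bromide leaving group should keep the intrinsic demand small. It reasoned that the ring and the nitro group should spread the charge on O3 and weaken the nucleophile. It judged that the neighbouring urea group should stabilise the anion too. The forecaster thought that the electronic saddle point should lie above the isolated molecules. It reasoned that joining two molecules into one should add a further free-energy cost. The forecaster pictured a fairly central transition state with C6-Br8 stretched and O3-C6 longer than in the product.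

The optimised transition state has lengths of 2.01 Å for O3-C6 and 2.38 Å for C6-Br8 at the saddle. For comparison, the outer structures have C6-Br8 of length 1.96 Å at the reactant end and an O3-C6 distance of 1.41 Å at the product end of the path. The blind forecast of 2.02 Å for O3-C6 at the saddle point came out 0.01 Å too long. The forecast of 2.36 Å for C6-Br8 came out 0.02 Å too short.

Next come the bonding and the charges. The charges and the Wiberg bond orders were taken from GFN2-xTB. The same saddle point has an O3-C6 bond order of 0.33 at the transition state, a C6-Br8 bond order of 0.57 and a C9-O3 bond order of 1.27. Which partner gives electrons? The substrate has given up charge at the transition state, and the bromomethane has taken up charge at the saddle point.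

That leaves the energies. Energies and geometries were obtained with OrbMol v2 (a neural network potential). The measure is gas-phase free energy (1 atm, 298 K, low modes after Grimme), from the isolated molecules, unless said otherwise. The computation finds a 19.4 kcal/mol barrier for this step. The blind forecast of 14.0 kcal/mol for the barrier was 5.4 kcal/mol too low. Last comes a 7.0 kcal/mol reaction energy between the separated, relaxed molecules of both sides. The path began from a single starting conformer. The potential was built to copy ωB97M-V/def2-TZVPD. The uphill reaction energy belongs to the gas phase, where nothing solvates the small halide ion; in a polar solvent such an alkylation as a rule runs downhill.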